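The step in question is `FC(F)[C:7]1=[CH:2][C@@H:4](c2ccccc2)[N:1]=[N:6][CH2:9]1>>FC(F)[C:7](/[CH:2]=[CH:4]/c1ccccc1)=[CH2:9].[N:1]#[N:6]`. What can be said before any energy is known? The ring as drawn has six atoms. C4 carries the phenyl group and is bonded to N1. C9 is a methylene carbon bonded to N6, and its other ring neighbour, C7, carries the difluoromethyl group. C7 is doubly bonded to C2, and N1 is doubly bonded to N6.

As drawn, from left to right, this step is a retro-Diels-Alder loss of dinitrogen from a 3,6-dihydropyridazine to a diene.

What must change? C4-N1 and C9-N6 break, C2-C7 drops to a single bond, and C4-C2 and C7-C9 rise to double bonds. N1 and N6 leave as `N#N`, and the diene `C=C(/C=C/c1ccccc1)C(F)F` remains.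

What should one expect from these structures alone? The forecaster reasoned that both ring bonds to nitrogen would break in one concerted event. It expected the strong triple bond of dinitrogen and the conjugation of the diene with the phenyl group to make the step strongly downhill. It reasoned that the concerted path, the phenyl group and the large release of energy should all ease the barrier.

A barrier means nothing until its terms are fixed. What follows is electronic energy at ωB97M-V/def2-TZVP on geometries from B3LYP-D3(BJ)/def2-SVP in the gas phase wherever nothing else is named, with each barrier counted from the reactant at its lowest located minimum. The climb comes out as a barrier of 10.5 kcal/mol in electronic energy above the reactant at its lowest located minimum at ωB97M-V/def2-TZVP//B3LYP-D3(BJ)/def2-SVP in the gas phase. The blind forecast of 28.0 kcal/mol for the barrier in electronic energy above the reactant at its lowest located minimum at ωB97M-V/def2-TZVP//B3LYP-D3(BJ)/def2-SVP in the gas phase came out 17.5 kcal/mol too high.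

What happens once the vibrations are counted? With zero-point energy, the calculation has a barrier of 9.1 kcal/mol in electronic energy with zero-point energy above the reactant at its lowest located minimum at ωB97M-V/def2-TZVP//B3LYP-D3(BJ)/def2-SVP in the gas phase. The next kind of energy brings a barrier of 9.2 kcal/mol in enthalpy above the reactant at its lowest located minimum at ωB97M-V/def2-TZVP//B3LYP-D3(BJ)/def2-SVP in the gas phase. A further kind brings a barrier of 9.1 kcal/mol in free energy (harmonic, 1 atm) above the reactant at its lowest located minimum at ωB97M-V/def2-TZVP//B3LYP-D3(BJ)/def2-SVP in the gas phase. Does the standard state matter? The answer for the harmonic treatment is a barrier of 9.1 kcal/mol in free energy (harmonic, 1 M) above the reactant at its lowest located minimum at ωB97M-V/def2-TZVP//B3LYP-D3(BJ)/def2-SVP in the gas phase.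

And the soft vibrations? The treatment of low modes after Grimme gives each vibration an entropy between that of a harmonic oscillator and that of a free rotor, closer to the rotor the softer the vibration, while zero-point energy and enthalpy stay harmonic. It yields a barrier of 9.1 kcal/mol in free energy (low modes after Grimme, 1 atm) above the reactant at its lowest located minimum at ωB97M-V/def2-TZVP//B3LYP-D3(BJ)/def2-SVP in the gas phase. With the other standard state, it yields a barrier of 9.1 kcal/mol in free energy (low modes after Grimme, 1 M) above the reactant at its lowest located minimum at ωB97M-V/def2-TZVP//B3LYP-D3(BJ)/def2-SVP in the gas phase.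

How much depends on the method? On the geometries optimised at B3LYP-D3(BJ)/def2-SVP, the saddle point's and those of the minima on both sides, the barrier in electronic energy above the reactant at its lowest located minimum in the gas phase comes to 6.1 kcal/mol at B3LYP-D3(BJ)/def2-SVP, 4.5 kcal/mol at B3LYP-D3(BJ)/def2-TZVP, 10.5 kcal/mol at ωB97X-D/6-311+G(d,p), 12.0 kcal/mol at ωB97X-D/def2-SVP and 10.5 kcal/mol at ωB97M-V/def2-TZVP. What does the basis set do alone? Going from B3LYP-D3(BJ)/def2-SVP to B3LYP-D3(BJ)/def2-TZVP//B3LYP-D3(BJ)/def2-SVP, in electronic energy in the gas phase, lowers the barrier, counted from the reactant at its lowest located minimum, by 1.6 kcal/mol. And the functional alone? Going from B3LYP-D3(BJ)/def2-SVP to ωB97X-D/def2-SVP//B3LYP-D3(BJ)/def2-SVP, in electronic energy in the gas phase, raises the barrier, counted from the reactant at its lowest located minimum, by 6.0 kcal/mol. And a change of both? Going from B3LYP-D3(BJ)/def2-SVP to ωB97X-D/6-311+G(d,p)//B3LYP-D3(BJ)/def2-SVP, in electronic energy in the gas phase, raises the barrier, counted from the reactant at its lowest located minimum, by 4.5 kcal/mol.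

What of a surrounding medium? Going from the gas phase to a conductor-like polarizable continuum model of toluene at B3LYP-D3(BJ)/def2-SVP, in electronic energy, moves the barrier, counted from the reactant at its lowest located minimum, by 0.7 kcal/mol, which counts as about the same. A second medium comes under two models. Going from the gas phase to a conductor-like polarizable continuum model of acetonitrile at B3LYP-D3(BJ)/def2-SVP, in electronic energy, raises the barrier, counted from the reactant at its lowest located minimum, by 1.3 kcal/mol. Going from the gas phase to the SMD (solvation model based on density) continuum model of acetonitrile at B3LYP-D3(BJ)/def2-SVP, in electronic energy, raises the barrier, counted from the reactant at its lowest located minimum, by 1.8 kcal/mol.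

Where does the step lead? The step has a reaction energy in electronic energy between the minima at the two ends of the path at B3LYP-D3(BJ)/def2-SVP in the gas phase that comes to -36.2 kcal/mol. It also has a reaction energy in electronic energy between the minima at the two ends of the path at ωB97M-V/def2-TZVP//B3LYP-D3(BJ)/def2-SVP in the gas phase that comes to -38.0 kcal/mol. The calculation finds a reaction energy in electronic energy between the separate, relaxed molecules of the two sides at ωB97M-V/def2-TZVP//B3LYP-D3(BJ)/def2-SVP in the gas phase that comes to -38.2 kcal/mol. The blind forecast of -42.0 kcal/mol for the reaction energy in electronic energy between the separate, relaxed molecules of the two sides at ωB97M-V/def2-TZVP//B3LYP-D3(BJ)/def2-SVP in the gas phase came out 3.8 kcal/mol too low.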